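Consider two alkynes, `C#CCOC(=O)OC`, the methoxycarbonyloxy member, and `C#CCCOC`, the methoxymethyl member. Each meets the same azide, `C=CCN=[N+]=[N-]`, and the two reactions as drawn are `C=CC[N:5]=[N+:9]=[N-:3].COC(=O)OC[C:6]#[CH:7]>>C=CC[n:5]1[n:9][n:3][c:6](COC(=O)OC)[cH:7]1` and `C=CC[N:5]=[N+:9]=[N-:3].COCC[C:6]#[CH:7]>>C=CC[n:5]1[n:9][n:3][c:6](CCOC)[cH:7]1`. The 3-furyl member and the ethoxy member bring `C#CCc1ccoc1` and `C#CCOCC` to that azide, as in `C=CC[N:5]=[N+:9]=[N-:3].c1cc(C[C:6]#[CH:7])co1>>C=CC[n:5]1[n:9][n:3][c:6](Cc2ccoc2)[cH:7]1` and `C=CC[N:5]=[N+:9]=[N-:3].CCOC[C:6]#[CH:7]>>C=CC[n:5]1[n:9][n:3][c:6](COCC)[cH:7]1`.

The drawn change is common to all four. Two bonds form, N5-C7 and N3-C6. N5, the nitrogen that carries the three-carbon chain of the azide, joins C7, the alkyne carbon that bears hydrogen. N3, the terminal nitrogen, joins C6, the alkyne carbon that bears the substituent. N9 stands between N5 and N3 on both sides of the equation. Each product carries a five-membered ring of three nitrogen atoms and two carbon atoms. C7-C6 is a triple bond in each alkyne and lies inside that ring in each product. The azide is drawn with a positive charge on N9 and a negative charge on N3, and the product carries no formal charge. The terminal double bond of the azide's chain stays as drawn throughout.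

The difference between the members lies outside these atoms. In every alkyne C6 bears a methylene carbon, and the varied group hangs on that methylene, with its attached atom two bonds from C6 and three from C7. By that attached atom the members fall into two pairs. The methoxycarbonyloxy and ethoxy members join the methylene through oxygen, the former through an oxygen of the carbonate group and the latter through an ether oxygen. The 3-furyl and methoxymethyl members join it through carbon, the former through a ring carbon of the furan and the latter through a second methylene that carries the methoxy oxygen.

Several questions are open. Can a group that touches neither C6 nor C7 shift the height of the barrier, and by how much? Do the two pairs stay apart once the barriers are ordered? Which other quantity changes from member to member along with the barrier? This discussion sets the computed quantities side by side for these four members alone, and it assigns no cause to any of them.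

The energies need a common footing. What follows is electronic energy at ωB97M-V/def2-TZVP on geometries from B3LYP-D3(BJ)/def2-SVP in the gas phase wherever nothing else is named, with each barrier counted from the separated molecules. The four cycloadditions line up in rising order of the barrier in electronic energy above the separated molecules at ωB97M-V/def2-TZVP//B3LYP-D3(BJ)/def2-SVP in the gas phase: the methoxycarbonyloxy member, 17.0 kcal/mol; the ethoxy member, 19.2 kcal/mol, and the 3-furyl member, 19.4 kcal/mol, about the same; the methoxymethyl member, 20.8 kcal/mol. Those figures cover a range of 3.8 kcal/mol between the lowest and the highest value of the barrier in electronic energy above the separated molecules at ωB97M-V/def2-TZVP//B3LYP-D3(BJ)/def2-SVP in the gas phase in the series.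

One candidate for a companion quantity is the energy between the two sides of each drawn equation. The four reactions stand in rising order of the reaction energy in electronic energy between the separate, relaxed molecules of the two sides at ωB97M-V/def2-TZVP//B3LYP-D3(BJ)/def2-SVP in the gas phase: the methoxycarbonyloxy member, -79.1 kcal/mol; the 3-furyl member, -76.5 kcal/mol, and the methoxymethyl member, -75.9 kcal/mol, and the ethoxy member, -75.6 kcal/mol, about the same.

A second candidate lies at the saddle point itself, where the two new bonds can be compared within each member. How do N5-C7 and N3-C6 compare in length there? N5-C7 at the transition state of the methoxycarbonyloxy member, 2.15 Å, is shorter than N3-C6, 2.23 Å. Beside it, N5-C7 at the transition state of the methoxymethyl member, 2.18 Å, and N3-C6, 2.20 Å, are about the same. The remaining pair gives the same kind of comparison: N5-C7 at the transition state of the ethoxy member, 2.17 Å, and N3-C6, 2.20 Å, are about the same, and N5-C7 at the transition state of the 3-furyl member, 2.19 Å, and N3-C6, 2.20 Å, are about the same.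

Length is one measure of a new bond and bond order is another; by bond order is meant the Wiberg bond order in the IAO basis, at B3LYP-D3(BJ)/def2-SVP. How far has each new bond come at the transition state? For the alkyne with the carbonate group, N5-C7 stands at 23% of its change in bond order at the transition state of the methoxycarbonyloxy member, and N3-C6 stands at 20% of its change in bond order. In the calculation, at the transition state of the methoxycarbonyloxy member, N5-C7 and N3-C6 are about equally far along.

The same question goes to the alkyne with the methoxymethyl group. There, N5-C7 stands at 22% of its change in bond order at the transition state of the methoxymethyl member, and N3-C6 stands at 22% of its change in bond order. Again, at the transition state of the methoxymethyl member, N5-C7 and N3-C6 are about equally far along.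

The ethoxy and 3-furyl alkynes remain. N5-C7 stands at 22% of its change in bond order at the transition state of the ethoxy member, and N3-C6 stands at 21% of its change in bond order. N5-C7 stands at 22% of its change in bond order at the transition state of the 3-furyl member, and N3-C6 stands at 21% of its change in bond order. Read bond by bond, N5-C7 and N3-C6 are about equally far along at the transition state of the ethoxy member, and N5-C7 and N3-C6 are about equally far along at the transition state of the 3-furyl member.

One last point concerns where the saddle point stands on the path from the separated molecules to the ring. The transition state is early in all four members.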